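In `C[Si](C)(C)C[CH2:8]/[CH:3]=[CH:9]\[CH:2]=[CH2:1]` the migrating hydrogen H8 sits on C8, a saturated carbon whose other neighbour in the chain is the methylene group that carries the trimethylsilyl group. C8 is joined to C3, the near end of a diene that runs through C9 and C2 to the terminal methylene carbon C1. The product is `C[Si](C)(C)C/[CH:8]=[CH:3]/[CH:9]=[CH:2]\[CH3:1]`. Reading the two structures against each other, H8-C8 breaks and H8-C1 forms. C8-C3 rises to a double bond and C3-C9 drops to a single bond. C9-C2 rises to a double bond and C2-C1 drops to a single bond.

The forecaster reasoned that the cost of the step would lie in stretching the bond from carbon to hydrogen at C8 and in bending the chain until C8 and C1 come close. It reasoned that the parent diene without silicon would set the scale. The neighbouring bond from silicon to carbon was thought to feed electron density to C8 as the hydrogen leaves, so the barrier should come out slightly below that of the parent. For the reaction energy, the forecaster argued that exchanging a terminal alkene for an internal one should stabilise the product, and that the silylmethyl group next to the new double bond should add to this.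

For the energies that come next, the level is ωB97M-V/def2-TZVP//B3LYP-D3(BJ)/def2-SVP in the gas phase and the energies are given in electronic energy, unless something else is named; a barrier is counted from the reactant at its lowest located minimum. From that starting point the calculation finds a barrier in electronic energy above the reactant at its lowest located minimum at ωB97M-V/def2-TZVP//B3LYP-D3(BJ)/def2-SVP in the gas phase that comes to 37.1 kcal/mol. The blind forecast of 34.0 kcal/mol for the barrier in electronic energy above the reactant at its lowest located minimum at ωB97M-V/def2-TZVP//B3LYP-D3(BJ)/def2-SVP in the gas phase came out 3.1 kcal/mol too low. The two sides of the step are separated by a reaction energy in electronic energy between the separate, relaxed molecules of the two sides at ωB97M-V/def2-TZVP//B3LYP-D3(BJ)/def2-SVP in the gas phase that comes to -4.3 kcal/mol. On this quantity, the blind forecast of -4.0 kcal/mol for the reaction energy in electronic energy between the separate, relaxed molecules of the two sides at ωB97M-V/def2-TZVP//B3LYP-D3(BJ)/def2-SVP in the gas phase came out 0.3 kcal/mol too high, which counts as a hit.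

The count can also begin elsewhere. Taken from the other starting point, the same saddle point has a barrier in electronic energy above the minimum at the reactant end of the path at ωB97M-V/def2-TZVP//B3LYP-D3(BJ)/def2-SVP in the gas phase that comes to 32.8 kcal/mol.

The level can be varied as well: with the saddle point and the minima on both sides kept as optimised at B3LYP-D3(BJ)/def2-SVP, the barrier in electronic energy above the reactant at its lowest located minimum in the gas phase comes to 33.8 kcal/mol at B3LYP-D3(BJ)/def2-SVP, 35.3 kcal/mol at B3LYP-D3(BJ)/6-31G(d), 36.8 kcal/mol at M06-2X/def2-TZVP, 31.7 kcal/mol at PBE0-D3(BJ)/def2-SVP and 37.1 kcal/mol at ωB97M-V/def2-TZVP. As shifts, set against B3LYP-D3(BJ)/def2-SVP, B3LYP-D3(BJ)/6-31G(d)//B3LYP-D3(BJ)/def2-SVP raises the barrier, counted from the reactant at its lowest located minimum, by 1.5 kcal/mol, both in electronic energy in the gas phase. Next, set against B3LYP-D3(BJ)/def2-SVP, M06-2X/def2-TZVP//B3LYP-D3(BJ)/def2-SVP raises the barrier, counted from the reactant at its lowest located minimum, by 2.9 kcal/mol, both in electronic energy in the gas phase. By contrast, set against B3LYP-D3(BJ)/def2-SVP, PBE0-D3(BJ)/def2-SVP//B3LYP-D3(BJ)/def2-SVP lowers the barrier, counted from the reactant at its lowest located minimum, by 2.2 kcal/mol, both in electronic energy in the gas phase.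

The medium comes last. Going from the gas phase to a conductor-like polarizable continuum model of toluene at B3LYP-D3(BJ)/def2-SVP, in electronic energy, moves the barrier, counted from the reactant at its lowest located minimum, by 0.1 kcal/mol, which counts as about the same. Going from the gas phase to the SMD (solvation model based on density) continuum model of toluene at B3LYP-D3(BJ)/def2-SVP, in electronic energy, moves the barrier, counted from the reactant at its lowest located minimum, by 0.6 kcal/mol, which counts as about the same. For the second solvent, going from the gas phase to a conductor-like polarizable continuum model of acetonitrile at B3LYP-D3(BJ)/def2-SVP, in electronic energy, moves the barrier, counted from the reactant at its lowest located minimum, by 0.2 kcal/mol, which counts as about the same. Finally, going from the gas phase to the SMD (solvation model based on density) continuum model of acetonitrile at B3LYP-D3(BJ)/def2-SVP, in electronic energy, moves the barrier, counted from the reactant at its lowest located minimum, by 0.6 kcal/mol, which counts as about the same.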